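The question is which bonds change in `CO/[CH:7]=[CH:5]/[O:3][CH2:8]/[CH:9]=[CH:4]/C>>CO[C@@H:7]([C@@H:4](C)[CH:9]=[CH2:8])[CH:5]=[O:3]` and how high the barrier of this step is. C7-C4 has to form and O3-C8 has to break. These are the one bond that forms and the one bond that breaks.

Reading the reactant along its chain, C7 carries the methoxy group and is double-bonded to C5. C5 is joined to the ether oxygen O3, O3 to the methylene carbon C8, and C8 to C9. C9 is double-bonded to C4, which carries the methyl group. The reactant is an allyl vinyl ether, both of its double bonds are drawn trans, and the step is a Claisen rearrangement. C7 and C4 stand at the two ends of the six-atom chain, and these two ends become bonded to each other.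

Each of the remaining four bonds of the chain changes its order. C5-O3 rises to a double bond, and C8-C9 rises to a double bond. C7-C5 drops to a single bond, and C9-C4 drops to a single bond. All six changes belong to the same step. At the saddle point the six reacting atoms form a ring, and the shape of that ring is a boat.

In the product, C5 and O3 make up the aldehyde group, and C9 and C8 make up a vinyl group with a methylene end. C7 now carries the methoxy group, a hydrogen, C5 and C4. C4 carries the methyl group, a hydrogen, C9 and C7. Both atoms are stereocentres, each drawn with a defined configuration.

No structure was relaxed in a solvent: each number there rests on single points at the gas-phase geometries and is set against the gas phase; energies are electronic, at B3LYP-D3(BJ)/def2-SVP, the barrier counted from the minimum at the reactant end of the path; 0.5 kcal/mol or less counts as about the same. The calculation gives this step a barrier of 24.7 kcal/mol in the gas phase. The reacting chain of the reactant runs from C7 to C4. In acetonitrile the conductor-like model lowers the barrier by 1.7 kcal/mol and SMD lowers it by 1.3 kcal/mol. The methoxy group stands on C7 in both drawn structures. In toluene the conductor-like model lowers the barrier by 0.9 kcal/mol and SMD lowers it by 0.7 kcal/mol. The methyl group stands on C4 in both drawn structures. In the conductor-like model the barrier comes out 0.8 kcal/mol lower in acetonitrile than in toluene. The ether oxygen of the reactant is the aldehyde oxygen of the product. By charge is meant the IAO charge. The labelled atoms are the six chain atoms as drawn, C7, C5, O3, C8, C9 and C4: at them C7-C4 forms, O3-C8 breaks, C5-O3 and C8-C9 rise to double bonds, and C7-C5 and C9-C4 drop to single bonds. The labelled atoms bear 0.23 e more charge, whatever its sign, at the transition state than at the reactant end of the path. In every 100 steps computed alike whose labelled atoms bear over 0.10 e more charge, signs aside, at the transition state, acetonitrile in the conductor-like model lowers the barrier in 64, raises it in 16 and leaves it about the same in 20: this step belongs to the 64 with the lower barrier; in SMD acetonitrile lowers this step's barrier. For steps of this kind the more reliable ωB97M-V/def2-TZVP puts the gas-phase barrier about 6 kcal/mol higher than B3LYP-D3(BJ)/def2-SVP does, which would make it about 31 kcal/mol for this step.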